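Reading the drawing on the board, `C[N:3]1[C:9](=[O:2])[C:4](=O)[C:6](Cl)=[C:7]1c1cccc(C#N)c1>>C/[N:3]=[C:7](\c1cccc(C#N)c1)[C:6](Cl)=[C:4]=O.[C-:9]#[O+:2]`, we find a methyl group on N3 and a chlorine on C6. C7 carries the aryl ring with its cyano group. C9 bears O2 as a carbonyl and is bonded to both N3 and C4, and C4 is a carbonyl carbon as well. The ring N3, C9, C4, C6, C7 has five atoms. On the right of the arrow C9 and O2 stand alone as carbon monoxide, and the remaining chain is open. The step drawn here, read from left to right, is a loss of carbon monoxide from a pyrrole-2,3-dione to an imidoylketene. Two bonds break, N3-C9 and C9-C4, both at C9. In the drawing N3-C7 rises to a double bond, C4-C6 rises to a double bond, C9-O2 rises to a triple bond, and C6-C7 drops to a single bond.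

From these structures alone, what would one expect? The forecaster reasoned that C9-C4 would be the weak link as a bond between two carbonyl carbons. N3-C9 was thought to be an amide bond strengthened by the nitrogen lone pair. The forecaster expected C9-C4 to stretch first and N3-C9 to lengthen only after that bond was largely gone. The forecaster concluded that the path would run in two stages. The strong amide bond would have to give way at the end, so the transition state should be late. The forecaster expected the chlorine and the aryl ring to trim the barrier slightly.

Now we turn to the calculation, where the level is B3LYP-D3(BJ)/def2-SVP in the gas phase and the energies are given in electronic energy, unless something else is named; a barrier is counted from the minimum at the reactant end of the path. The bond orders are of Wiberg's kind, in the IAO basis. We keep our eyes on the two bonds at C9: 25% into the stretch of the path in which the bonds change, the electronic energy at B3LYP-D3(BJ)/def2-SVP in the gas phase stands at 32.2 kcal/mol above the minimum at the reactant end of the path; N3-C9 is 1.68 Å long (bond order 0.77), C9-C4 is 1.88 Å long (0.65).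

Do N3-C9 and C9-C4 change together or one after the other? N3-C9 is half changed at 36% of the stretch of the path in which the bonds change, and C9-C4 is half changed at 43% of that stretch. The blind forecast that C9-C4 would change before N3-C9 along the path is one that these numbers lean against: they put N3-C9 ahead, though the lead is not wide enough on every measure for a firm call. As for the shape of the profile, the forecast that the path would run in two stages does not hold: the path has a single stage.

Where does the transition state lie on this path? The transition state comes at 60% of the stretch of the path in which the bonds change. The blind forecast that the transition state would be late holds: judged by how far the bond changes have come at the transition state, 76% on average (under 40% early, over 60% late), the transition state is late; the per cent of the stretch says where it lies on the way, which is another measure.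

How high does that saddle point stand? The calculation gives a barrier of 46.8 kcal/mol in electronic energy above the minimum at the reactant end of the path at ωB97M-V/def2-TZVP//B3LYP-D3(BJ)/def2-SVP in the gas phase. On the path's own profile we read a barrier of 49.7 kcal/mol in electronic energy above the minimum at the reactant end of the path at B3LYP-D3(BJ)/def2-SVP in the gas phase. The blind forecast of 38.0 kcal/mol for the barrier in electronic energy above the minimum at the reactant end of the path at B3LYP-D3(BJ)/def2-SVP in the gas phase came out 11.7 kcal/mol too low.

We return to N3-C9 and C9-C4 once more: 97% into the stretch of the path in which the bonds change, the electronic energy at B3LYP-D3(BJ)/def2-SVP in the gas phase stands at 46.3 kcal/mol above the minimum at the reactant end of the path; N3-C9 is 2.52 Å long (bond order 0.10), C9-C4 is 2.76 Å long (0.04). The point at 97% of that stretch is not the path's end: its energy stands 4.4 kcal/mol above the minimum at the product end of the path. The step comes with a reaction energy in electronic energy between the minima at the two ends of the path at B3LYP-D3(BJ)/def2-SVP in the gas phase that comes to 41.9 kcal/mol. B3LYP-D3(BJ)/def2-SVP puts this step's reaction energy too high: on the same geometries ωB97M-V/def2-TZVP gives +33.1 kcal/mol.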